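Look at what the forecaster had in front of it: two structures, the bonds that change, the level, the medium and the question asked. It had no number from the calculation, and for the next few minutes neither do you. So put yourself in that position and read the reaction as drawn: `Cn1cc[n:9]c1.COC(=O)[CH2:6][Cl:3]>>COC(=O)[CH2:6][n+:9]1ccn(C)c1.[Cl-:3]`.

The step drawn here, read from left to right, is a Menshutkin-type alkylation of an azine or azole at nitrogen by an alkyl halide.

Partner A is `Cn1cc[n:9]c1`, which bears N9, and partner B is `COC(=O)[CH2:6][Cl:3]`, which bears Cl3 and C6. Read partner A with me. Count the ring atoms and you find five, three carbons and two nitrogens. One nitrogen bears a methyl group, and the other, N9, is bonded only to its two ring neighbours. Now partner B. C6 is a methylene carbon, with Cl3 on one side and the carbonyl carbon of the methyl ester group on the other. Which bonds change? N9-C6 forms and C6-Cl3 breaks. On the right-hand side the ring carries a formal positive charge, and chloride stands alone as the anion.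

What would you make of that with structures alone? The forecaster reasoned that the ester group on C6 would make that carbon electrophilic. It judged N9 to be a reasonably strong neutral nucleophile. It thought chloride a moderate leaving group. The forecaster concluded that the attack should be facile, and it expected the free energy to carry an entropic penalty for a bimolecular step. It guessed one figure for the barrier.

And the geometry? The forecaster reasoned that N9-C6 and C6-Cl3 should both be stretched over their equilibrium lengths at the transition state, and it guessed a length for each. The forecaster assumed that the product ion pair would still lie uphill of the separated neutrals, which should push the transition state past the midpoint. It reasoned that the good nucleophile would work against that. It concluded that the transition state would be central.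

Now open the calculation. How high is the barrier? Unless something else is named, barriers are counted from the separated molecules and given in free energy (harmonic, 1 atm), in a conductor-like polarizable continuum model of acetonitrile, at ωB97M-V/def2-TZVP//B3LYP-D3(BJ)/ma-def2-SVP (with p functions on hydrogen); the geometries were optimised in that medium too. Begin with a barrier that comes to 8.9 kcal/mol in electronic energy above the separated molecules at B3LYP-D3(BJ)/ma-def2-SVP (with p functions on hydrogen) in a conductor-like polarizable continuum model of acetonitrile. Going from the gas phase to a conductor-like polarizable continuum model of acetonitrile at B3LYP-D3(BJ)/ma-def2-SVP (with p functions on hydrogen), both on the geometries optimised in a conductor-like polarizable continuum model of acetonitrile, in electronic energy, lowers the barrier, counted from the separated molecules, by 3.7 kcal/mol. In free energy the calculation has a barrier that comes to 20.6 kcal/mol in free energy (harmonic, 1 atm) above the separated molecules at B3LYP-D3(BJ)/ma-def2-SVP (with p functions on hydrogen) in a conductor-like polarizable continuum model of acetonitrile. The figure to hold on to is a barrier that comes to 27.8 kcal/mol in free energy (harmonic, 1 atm) above the separated molecules at ωB97M-V/def2-TZVP//B3LYP-D3(BJ)/ma-def2-SVP (with p functions on hydrogen) in a conductor-like polarizable continuum model of acetonitrile. The blind forecast of 22.0 kcal/mol for the barrier in free energy (harmonic, 1 atm) above the separated molecules at ωB97M-V/def2-TZVP//B3LYP-D3(BJ)/ma-def2-SVP (with p functions on hydrogen) in a conductor-like polarizable continuum model of acetonitrile turned out 5.8 kcal/mol too low.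

Now turn to the bond that forms. The product end of the path has an N9-C6 distance of 1.45 Å at the product end of the path. The optimised saddle point has an N9-C6 distance of 2.14 Å at the transition state. The forecast of 2.05 Å for N9-C6 turned out 0.09 Å too short, which counts as a hit.

What about the bond that breaks? The reactant end of the path has a C6-Cl3 distance of 1.82 Å at the reactant end of the path. The saddle point has a C6-Cl3 distance of 2.25 Å at the transition state. The forecast of 2.32 Å for C6-Cl3 turned out 0.07 Å too long, which counts as a hit.

That leaves the look of the transition state. The charges are IAO charges and the bond orders are of Wiberg's kind, in the IAO basis, at B3LYP-D3(BJ)/ma-def2-SVP (with p functions on hydrogen). Along the path the bonds change in one stage. How far have the bonds come? The saddle point carries an N9-C6 bond order of 0.32 at the transition state and a C6-Cl3 bond order of 0.51. N9-C6 has made 32% of its change in bond order, and C6-Cl3 has made 47% of its change in bond order. The two forming and breaking bonds have made 40% of their change in bond order on average. The blind forecast that the transition state would be central does not hold: the transition state is early.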